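Question: how does the reaction `COC(=O)c1cccc([C:3]#[N+:5][S-:1])c1.[CH:9]#[CH:7]>>COC(=O)c1cccc(-[c:3]2[n:5][s:1][cH:7][cH:9]2)c1` run from its reactant end to its product end?

At the reactant end of the path the bonds are those of the two drawn molecules. One molecule is a benzene ring with two substituents in meta relation: a methyl ester group and a chain of three atoms, C3, N5 and S1. C3 is joined to the ring and triply bonded to N5, and N5 is singly bonded to S1. N5 carries the formal positive charge and S1 the formal negative charge. S1 has no other neighbour. The other molecule is ethyne, with C7 and C9 triply bonded and one hydrogen on each. As drawn, from left to right, this step is a 1,3-dipolar cycloaddition of a nitrile sulfide to an alkyne.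

The product as drawn holds a five-membered ring with sulfur and nitrogen as neighbours, and the formal charges are gone. The ester group and the benzene ring stand as drawn at the start. Two bonds form, C3-C9 and S1-C7, and they close the ring, which reads C3, N5, S1, C7, C9. C3-N5 and C9-C7, triple bonds as drawn in the reactants, both stand in that ring in the product.

To follow these atoms along the path, two conventions are needed. For the path, unless something else is named, an energy here is an electronic energy at B3LYP-D3(BJ)/def2-SVP in the gas phase, and a barrier is counted from the complex of the two partners. Further, by bond order is meant the Wiberg bond order in the IAO basis, by charge the IAO charge.

The atoms to watch are C3 with C9 and S1 with C7: at 2% of the stretch of the path in which the bonds change the electronic energy at B3LYP-D3(BJ)/def2-SVP in the gas phase is 10.2 kcal/mol above the complex of the two partners, with C3-C9 at 2.59 Å (bond order 0.07), S1-C7 at 2.96 Å (0.08).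

Where does the transition state lie? The transition state comes at 22% of the stretch of the path in which the bonds change, and judged by how far the bond changes have come, the transition state is early.

How high is the barrier? The calculation finds a barrier in electronic energy above the complex of the two partners at B3LYP-D3(BJ)/def2-SVP in the gas phase that comes to 13.7 kcal/mol, and beside it a barrier in electronic energy above the complex of the two partners at ωB97M-V/def2-TZVP//B3LYP-D3(BJ)/def2-SVP in the gas phase that comes to 15.6 kcal/mol.

Do C3-C9 and S1-C7 change together or one after the other? C3-C9 and S1-C7 are about equally far along at the transition state. For the two bonds, C3-C9 reaches half of its change at 43% of the stretch of the path in which the bonds change, and S1-C7 reaches half of its change at 48% of that stretch.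

Into how many stages does the path fall? The path runs in one stage.

The two new bonds, C3-C9 and S1-C7, are the ones to look at again: at 75% of the stretch of the path in which the bonds change the electronic energy at B3LYP-D3(BJ)/def2-SVP in the gas phase is 39.1 kcal/mol below the complex of the two partners, with C3-C9 at 1.54 Å (bond order 1.06), S1-C7 at 2.25 Å (0.91). The point at 75% of that stretch is not the path's end: its energy stands 37.0 kcal/mol above the minimum at the product end of the path. The step has a -76.1 kcal/mol reaction energy in electronic energy between the minima at the two ends of the path at B3LYP-D3(BJ)/def2-SVP in the gas phase. This step's reaction energy is better taken from ωB97M-V/def2-TZVP, which on the same geometries gives -84.0 kcal/mol.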